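A: Read the groups off `C=[CH:3][C:9]1(OC)[N:8]=[C:4]1C>>C=[CH:3][C:4]1(C)[N:8]=[C:9]1OC`. On the left, C9 carries a methoxy group and a vinyl group, attached through C3. C4 carries a methyl group and is doubly bonded to N8. The reactant has a three-membered ring.

B: And on the right?

A: C3 now sits on C4, beside the methyl group. C9 keeps the methoxy group and is doubly bonded to N8. So C4-C3 forms and C9-C3 breaks, while C4-N8 drops to a single bond and C9-N8 rises to a double bond.

B: What would one expect from those structures alone?

A: The forecaster pictured a concerted migration, with C3 sliding from C9 to C4 through a bridged arrangement. It reasoned that the vinyl group could use its own pi system to hold a partial bond to both ring carbons at once. The forecaster expected the two bond changes to run together, since the same atom C3 would swing across a single bond. It expected the barrier to be moderated by the migrating ability of the vinyl group and by a favourable product. The path should run in one stage, and the transition state should be central.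

B: Which conventions go with the numbers?

A: Energies are given in electronic energy at B3LYP-D3(BJ)/def2-SVP in the gas phase, unless something else is named, and a barrier is counted from the minimum at the reactant end of the path, and the bond orders are of Wiberg's kind, in the IAO basis.

B: Start with C3. How does it stand between C9 and C4?

A: 4% into the stretch of the path in which the bonds change, the electronic energy at B3LYP-D3(BJ)/def2-SVP in the gas phase stands at 32.6 kcal/mol above the minimum at the reactant end of the path; C4-C3 is 2.48 Å long (bond order 0.02), C9-C3 is 1.74 Å long (0.90).

B: Where does the transition state lie?

A: The transition state comes at 48% of the stretch of the path in which the bonds change. On its position, the blind forecast that the transition state would be central holds: the two forming and breaking bonds have made 49% of their change in bond order at the transition state, on average: by that measure (under 40% early, over 60% late) it is central; where it lies on the way, in per cent of the stretch, is another measure.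

B: Do the two bonds at C3 change together or one after the other?

A: The blind forecast that the two bonds would change together along the path does not hold: along the path C9-C3 changes before C4-C3. C9-C3 reaches half of its change at 36% of the stretch of the path in which the bonds change, and C4-C3 reaches half of its change at 61% of that stretch.

B: And C4-C3 and C9-C3 one point further on?

A: 49% into the stretch of the path in which the bonds change, the electronic energy at B3LYP-D3(BJ)/def2-SVP in the gas phase stands at 87.5 kcal/mol above the minimum at the reactant end of the path; C4-C3 is 2.31 Å long (bond order 0.23), C9-C3 is 2.30 Å long (0.17). At 49% of that stretch the path is not yet at its end: the energy there lies 89.2 kcal/mol above the minimum at the product end of the path. The calculation gives a reaction energy in electronic energy between the minima at the two ends of the path at B3LYP-D3(BJ)/def2-SVP in the gas phase that comes to -1.7 kcal/mol.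

B: What shape does the path have?

A: The blind forecast that the path would run in one stage holds: the path runs in one stage.

B: How high is the climb?

A: One figure is a 91.6 kcal/mol barrier in electronic energy above the minimum at the reactant end of the path at ωB97M-V/def2-TZVP//B3LYP-D3(BJ)/def2-SVP in the gas phase. Beside it stands an 87.6 kcal/mol barrier in electronic energy above the minimum at the reactant end of the path at B3LYP-D3(BJ)/def2-SVP in the gas phase. The blind forecast of 38.0 kcal/mol for the barrier in electronic energy above the minimum at the reactant end of the path at B3LYP-D3(BJ)/def2-SVP in the gas phase came out 49.6 kcal/mol too low.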